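Problem. Consider the reaction `CC1(O)C[CH2:4][C:3]1(O)[OH:8]>>CC(O)(C[CH3:4])[C:3](O)=[O:8]`, in which a four-membered carbon ring bearing two hydroxyl groups on one ring carbon opens to an open-chain carboxylic acid. How high is the barrier, and what is the reaction energy? Barriers are counted from the reactant as the data set optimised it on its own; unless something else is named they are given in electronic energy, in the gas phase, at B3LYP-D3/TZVP. The saddle point and the energies, at B3LYP-D3/TZVP, come from the RGD1 data set, which assigned the saddle point to this reaction with a trained classifier and reports no path followed from it at a DFT level; ours, on the data set's geometries, are the bond orders and charges, at B3LYP-D3(BJ)/def2-SVP.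

Solution. The reactant `CC1(O)C[CH2:4][C:3]1(O)[OH:8]` is a cyclobutane. Ring carbon C3 carries two hydroxyl groups, one of them O8 with its hydrogen H8, and C3 is bonded within the ring to the methylene carbon C4. The product `[CH3:4]CC(C)(O)[C:3](=[O:8])O` has no ring. C4 has become the methyl end of an ethyl group, and C3 has become the carbon of a carboxyl group. Setting the two drawings side by side gives the list of changes. C3-C4 breaks, which opens the ring. O8-H8 breaks. C4-H8 forms. C3-O8 rises to a double bond. The four atoms H8, O8, C3 and C4 are joined in a closed loop by these four bonds, so the reacting atoms make a ring of four at the saddle point.

What does the geometry of that ring look like? The calculation gives lengths of 1.54 Å for C4-H8 and 1.23 Å for O8-H8 and 2.03 Å for C3-C4 at the transition state.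

How far has each bond changed in that picture? Here by bond order is meant the Wiberg bond order in the IAO basis, by charge the IAO charge, at B3LYP-D3(BJ)/def2-SVP on the data set's geometries. For the ring bond and the hydroxyl bond the calculation gives these shares: C3-C4 has made 59% of its change in bond order at the transition state, and O8-H8 has made 58% of its change in bond order. On their bond orders, the bond order of O8-H8 at the transition state, 0.36, and that of C3-C4, 0.39, are about the same. For the new bond to carbon, C4-H8 has made 28% of its change in bond order at the transition state. Set against the two breaking bonds, C3-C4 is further along than C4-H8 at the transition state, and at the transition state, O8-H8 is further along than C4-H8. The carbonyl bond in the making shows a C3-O8 bond order of 1.17 at the transition state.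

Where does the charge sit when the ring bond has changed by that share and the hydrogen is held between oxygen and carbon? The calculation puts -0.49 e on C4 and 0.50 e on C3. The hydrogen between O8 and C4 carries 0.35 e on H8.

Where does the saddle point stand between the two sides, and how evenly do the bonds change? The calculation finds that on average the three forming and breaking bonds stand at 48% of their change in bond order, and this is a central transition state. The evenness is expressed by a synchronicity of 0.79 at the transition state.

How high is the saddle point? For this ring of four atoms the calculation gives a barrier of 63.1 kcal/mol in electronic energy at B3LYP-D3/TZVP in the gas phase (above the reactant as the data set optimised it on its own). What does the exchange of a ring bond and a hydroxyl bond for a carbon-hydrogen bond and a carbonyl group yield in energy? The calculation gives a -31.3 kcal/mol reaction energy in electronic energy at B3LYP-D3/TZVP in the gas phase (between the molecules of the two sides, each as the data set optimised it on its own). For the back reaction, closing the ring from the acid, it gives a 94.4 kcal/mol reverse barrier in electronic energy at B3LYP-D3/TZVP in the gas phase (above the product as the data set optimised it on its own).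

Answer: a barrier of 63.1 kcal/mol in electronic energy at B3LYP-D3/TZVP in the gas phase (above the reactant as the data set optimised it on its own); a reaction energy of -31.3 kcal/mol in electronic energy at B3LYP-D3/TZVP in the gas phase (between the molecules of the two sides, each as the data set optimised it on its own).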